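`O=[N+]([O-])c1ccc([C:9]([O:3][CH2:6][CH:1]=[CH2:2])=[NH:4])cc1`

Let us start with what is drawn on the board. C9 carries an aryl ring with a nitro group para to it, and that same carbon holds both heteroatoms. O3 links C9 to the allyl chain through the methylene carbon C6, then comes C1, and the chain ends in the unsubstituted methylene C2. N4 bears one hydrogen and is double-bonded to C9. The whole step, with labels, reads `O=[N+]([O-])c1ccc([C:9]([O:3][CH2:6][CH:1]=[CH2:2])=[NH:4])cc1>>O=[N+]([O-])c1ccc([C:9](=[O:3])[NH:4][CH2:2][CH:1]=[CH2:6])cc1`.

The step drawn here, read from left to right, is a [3,3]-sigmatropic rearrangement of an allylic imidate to an amide (the Overman type).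

Following the labels across the arrow, N4-C2 forms and O3-C6 breaks. C9-O3 rises to a double bond, C6-C1 rises to a double bond, N4-C9 drops to a single bond and C1-C2 drops to a single bond. In the calculation's transition state the reacting atoms make a ring of six atoms, a chair: they lie roughly as in the chair form of cyclohexane, not as in its boat form.

How high should the climb be, and how far down should the step go? The forecaster reasoned that the nitro-bearing ring would mildly lower the barrier. It argued that this ring would stabilize negative charge developing as the carbon-oxygen bond lengthens. The forecaster judged that the amide would be considerably more stable than the imidate. It reasoned that the carbon-oxygen double bond gained at C9 would be stronger than the carbon-nitrogen double bond lost. From these structures one would therefore expect a strongly exothermic step.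

Now for energies on the board: unless the sentence names something else, read every energy as electronic energy at ωB97M-V/def2-TZVP on geometries from B3LYP-D3(BJ)/def2-SVP in the gas phase and every barrier as measured from the reactant at its lowest located minimum.

For the saddle point, the calculation has a 39.1 kcal/mol barrier in electronic energy above the reactant at its lowest located minimum at ωB97M-V/def2-TZVP//B3LYP-D3(BJ)/def2-SVP in the gas phase. As for the climb, the blind forecast of 28.0 kcal/mol for the barrier in electronic energy above the reactant at its lowest located minimum at ωB97M-V/def2-TZVP//B3LYP-D3(BJ)/def2-SVP in the gas phase turned out 11.1 kcal/mol too low.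

Let us walk through the other kinds of energy. The next entry is a 38.1 kcal/mol barrier in electronic energy with zero-point energy above the reactant at its lowest located minimum at ωB97M-V/def2-TZVP//B3LYP-D3(BJ)/def2-SVP in the gas phase. Beside it we write a 37.6 kcal/mol barrier in enthalpy above the reactant at its lowest located minimum at ωB97M-V/def2-TZVP//B3LYP-D3(BJ)/def2-SVP in the gas phase. Free energy then appears as a 38.9 kcal/mol barrier in free energy (harmonic, 1 atm) above the reactant at its lowest located minimum at ωB97M-V/def2-TZVP//B3LYP-D3(BJ)/def2-SVP in the gas phase. With the other treatment of the soft vibrations, we have a 38.8 kcal/mol barrier in free energy (low modes after Grimme, 1 atm) above the reactant at its lowest located minimum at ωB97M-V/def2-TZVP//B3LYP-D3(BJ)/def2-SVP in the gas phase.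

For dissolved species, the standard state of a free energy is a reference concentration of unit molarity, whereas a gas is referred to a reference pressure. Switching the state gives a 38.9 kcal/mol barrier in free energy (harmonic, 1 M) above the reactant at its lowest located minimum at ωB97M-V/def2-TZVP//B3LYP-D3(BJ)/def2-SVP in the gas phase. The same switch on the previous entry gives a 38.8 kcal/mol barrier in free energy (low modes after Grimme, 1 M) above the reactant at its lowest located minimum at ωB97M-V/def2-TZVP//B3LYP-D3(BJ)/def2-SVP in the gas phase.

Where does the count begin? The minimum at the reactant end of the path is a starting point of its own. Counting from there, we have a 32.8 kcal/mol barrier in electronic energy above the minimum at the reactant end of the path at ωB97M-V/def2-TZVP//B3LYP-D3(BJ)/def2-SVP in the gas phase.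

Now, where the step leads. The step has a reaction energy of -17.9 kcal/mol in electronic energy between the reactant and the product, each at its lowest located minimum at ωB97M-V/def2-TZVP//B3LYP-D3(BJ)/def2-SVP in the gas phase. The blind forecast of -16.0 kcal/mol for the reaction energy in electronic energy between the reactant and the product, each at its lowest located minimum at ωB97M-V/def2-TZVP//B3LYP-D3(BJ)/def2-SVP in the gas phase turned out 1.9 kcal/mol too high, which counts as a hit. The path has a reaction energy of -24.3 kcal/mol in electronic energy between the minima at the two ends of the path at ωB97M-V/def2-TZVP//B3LYP-D3(BJ)/def2-SVP in the gas phase. We also note a reaction energy of -27.4 kcal/mol in electronic energy between the minima at the two ends of the path at B3LYP-D3(BJ)/def2-SVP in the gas phase.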